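The forecaster could not see a single calculated number. It could see the structures, the bonds that change, the level and the medium. I write the step down as it saw it: `C[C:5](C)=[CH2:8].C/[N:3]=[N:9]\[NH2:2]>>C/[N:3]=[N+:9](/[C:5](C)(C)[CH3:8])[NH-:2]`. Partner A is `C/[N:3]=[N:9]\[NH2:2]`, which bears H2, N2, N3 and N9, and partner B is `[CH2:8]=[C:5](C)C`, which bears C5 and C8.

I read the drawing atom by atom. In partner A, H2 sits on N2, and N2 is joined to N9. N2 bears a second hydrogen, and that one stays on N2 in the drawn product. N9 is double-bonded to N3, and N3 bears a methyl group. In partner B, C5 bears two methyl groups and C8 is the methylene end. Two bonds form: N9-C5 and H2-C8. One bond breaks: N2-H2. C5-C8 drops to a single bond. In the drawn product C5 carries three methyl groups and N9. In that product N9 carries a positive charge and N2 a negative one. That is all the drawing gives me.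

The forecaster reasoned that these separated charges would be poorly stabilised in the given medium. It concluded that such a step should have a late transition state. It expected H2-C8 to be short by then and N2-H2 to be noticeably stretched. The forecaster argued that the cost of creating the two charges would also weigh on the barrier.

Now I turn to the calculation. I start with the hydrogen.

I take N2-H2. The optimised geometries have an N2-H2 distance of 1.02 Å at the reactant end of the path, then an N2-H2 distance of 1.28 Å at the transition state. The forecast of 1.25 Å for N2-H2 is 0.03 Å shorter than the calculated value and counts as a hit.

Now H2-C8. The computed path has an H2-C8 distance of 1.10 Å at the product end of the path and an H2-C8 distance of 1.41 Å at the transition state. The forecast of 1.40 Å for H2-C8 is 0.01 Å shorter than the calculated value and counts as a hit.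

N9-C5 is the remaining bond that forms. Along the path I find an N9-C5 distance of 2.09 Å and an N9-C5 distance of 1.53 Å at the product end of the path.

I switch from lengths to bond orders. By bond order is meant the Wiberg bond order in the IAO basis, at B3LYP-D3(BJ)/def2-SVP. The three reacting bonds show N9-C5 with a bond order of 0.32 at the transition state, H2-C8 with a bond order of 0.41 and N2-H2 with a bond order of 0.47. The two drawn double bonds show N9-N3 with a bond order of 1.63 and C5-C8 with a bond order of 1.37.

I want these as progress, bond by bond. N9-C5 has covered 36% of the way to its product bond order. H2-C8 has covered 42% of the way to its product bond order. N2-H2 has covered 46% of the way to its product bond order. On average the three forming and breaking bonds stand at 42% of their change in bond order.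

So where does the saddle point stand on the path? The blind forecast that the transition state would be late does not hold: the saddle point is central.

I stay with the hydrogen. At the transition state, N2-H2 and H2-C8 are about equally far along, and along the path N2-H2 and H2-C8 change together. Along the path the bonds change in one stage, with a synchronicity of 0.94 at the transition state.

Next I look at the motion itself. The calculation has a single imaginary frequency of 1434i cm-1. H2-C8 makes up 54% of the stretching of the three forming and breaking bonds in the imaginary mode. N2-H2 makes up 45% of the stretching of the three forming and breaking bonds in the imaginary mode, and N9-C5 makes up 0% of the stretching of the three forming and breaking bonds in the imaginary mode.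

Now the frontier orbitals. The gap from the HOMO of partner A to the LUMO of partner B at B3LYP-D3(BJ)/def2-SVP, 6.7 eV, is larger than the gap from the HOMO of partner B to the LUMO of partner A at B3LYP-D3(BJ)/def2-SVP, 6.4 eV.

Then the energies, and I fix the convention once. Unless something else is named, an energy here is an electronic energy at M06-2X/def2-TZVP on geometries from B3LYP-D3(BJ)/def2-SVP in the gas phase, and a barrier is counted from the complex of the two partners. The whole step comes out at a reaction energy of -8.1 kcal/mol in electronic energy between the minima at the two ends of the path at M06-2X/def2-TZVP//B3LYP-D3(BJ)/def2-SVP in the gas phase.

I split the climb into distortion and interaction. The 38.8 kcal/mol of electronic energy to distort partner A, the 13.0 kcal/mol of electronic energy to distort partner B and the electronic interaction energy of -31.3 kcal/mol between them add up to the barrier of 20.5 kcal/mol in electronic energy above the separated molecules at B3LYP-D3(BJ)/def2-SVP in the gas phase.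

One barrier remains, the one I have been heading for. Last comes a 34.8 kcal/mol barrier in electronic energy above the complex of the two partners at M06-2X/def2-TZVP//B3LYP-D3(BJ)/def2-SVP in the gas phase. The blind forecast of 41.0 kcal/mol for the barrier in electronic energy above the complex of the two partners at M06-2X/def2-TZVP//B3LYP-D3(BJ)/def2-SVP in the gas phase lies 6.2 kcal/mol over the calculated value.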